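When `C=C/C=C/OC` meets `C/C=C/C=O`, which barrier does each of the four paths to a new ring have, and does the reaction energy go along with it?

The labelled reaction is `CO/[CH:6]=[CH:2]/[CH:5]=[CH2:7].C/[CH:3]=[CH:9]/C=O>>CO[C@H:6]1[CH:2]=[CH:5][CH2:7][C@H:3](C)[C@H:9]1C=O`. The diene `CO/[CH:6]=[CH:2]/[CH:5]=[CH2:7]` carries the methoxy group on C6 and ends in the methylene carbon C7, with C2 and C5 between them. The alkene `C/[CH:3]=[CH:9]/C=O` carries the methyl group on C3 and the aldehyde group on C9. Each end of the diene must bond to one alkene carbon, and there are two ways to pair them. The ortho pairing joins C7 to C3 and C6 to C9, so C7-C3 and C6-C9 form. The meta pairing joins C7 to C9 and C6 to C3, so C7-C9 and C6-C3 form. In both pairings C5-C2 rises to a double bond, while C7-C5, C2-C6 and C3-C9 each drop to a single bond.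

Each pairing then goes by two names, endo and exo, with the same bonds changing. A ring of six atoms closes every time: the endo ortho path leads to `CO[C@H]1C=CC[C@H](C)[C@H]1C=O`, the exo meta path to `CO[C@@H]1C=CC[C@@H](C=O)[C@@H]1C`, the endo meta path to `CO[C@H]1C=CC[C@@H](C=O)[C@@H]1C` and the exo ortho path to `CO[C@@H]1C=CC[C@H](C)[C@H]1C=O`. Two things are open. Does the barrier go with the pairing or with the name? And in what do the four transition states differ?

In all four transition states the reacting atoms form a ring of six atoms, with the aldehyde's carbonyl group s-cis to the reacting double bond C3-C9. For these structures, the bond orders are of Wiberg's kind, in the IAO basis, at B3LYP-D3(BJ)/def2-SVP. How far has each new bond come? In the ortho pairing, C7-C3 has made 50% of its change in bond order at the transition state of the endo ortho path, and C6-C9 has made 16% of its change in bond order. In the meta pairing, C7-C9 has made 32% of its change in bond order at the transition state of the exo meta path, and C6-C3 has made 44% of its change in bond order. For the other meta structure, C7-C9 has made 34% of its change in bond order at the transition state of the endo meta path, and C6-C3 has made 43% of its change in bond order. For the other ortho structure, C7-C3 has made 49% of its change in bond order at the transition state of the exo ortho path, and C6-C9 has made 16% of its change in bond order.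

How high is each barrier? For the heights, energies are given in electronic energy at ωB97M-V/def2-TZVP//B3LYP-D3(BJ)/def2-SVP in the gas phase, unless something else is named, and a barrier is counted from the separated molecules. The calculation places the four paths in rising order of the barrier in electronic energy above the separated molecules at ωB97M-V/def2-TZVP//B3LYP-D3(BJ)/def2-SVP in the gas phase: the endo ortho path, 17.4 kcal/mol, and the exo ortho path, 18.1 kcal/mol, about the same; the exo meta path, 20.1 kcal/mol, and the endo meta path, 20.6 kcal/mol, about the same. Within the ortho pairing, the barrier in electronic energy above the separated molecules at ωB97M-V/def2-TZVP//B3LYP-D3(BJ)/def2-SVP in the gas phase of the exo ortho path and that of the endo ortho path lie 0.7 kcal/mol apart, which counts as about the same, and the endo ortho path and the exo ortho path lie too close to name a winner. Across the pairings, the barrier in electronic energy above the separated molecules at ωB97M-V/def2-TZVP//B3LYP-D3(BJ)/def2-SVP in the gas phase of the exo meta path lies 2.7 kcal/mol above that of the endo ortho path, and the barrier in electronic energy above the separated molecules at ωB97M-V/def2-TZVP//B3LYP-D3(BJ)/def2-SVP in the gas phase of the endo meta path lies 3.2 kcal/mol above that of the endo ortho path.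

In what do the transition states differ? Do the two new bonds come along evenly? On that count, in rising order of the synchronicity at the transition state: the endo ortho path, 0.49, and the exo ortho path, 0.50, about the same; the exo meta path, 0.85, and the endo meta path, 0.88, about the same. Within the ortho pairing, C7-C3 is further along than C6-C9 at the transition state of the endo ortho path, and at the transition state of the exo ortho path, C6-C9 is less advanced than C7-C3. How far have the two bonds come as a pair? The two forming bonds have made 33% of their change in bond order on average at the transition state of the endo ortho path, and the two forming bonds have made 38% of their change in bond order on average at the transition state of the exo meta path. Beside these, the two forming bonds have made 39% of their change in bond order on average at the transition state of the endo meta path, and the two forming bonds have made 33% of their change in bond order on average at the transition state of the exo ortho path. And where do the structures stand along the path? The transition state is early in all four paths.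

The product side comes next. The calculation arrives at a reaction energy on the endo ortho path of -36.5 kcal/mol in electronic energy between the separate, relaxed molecules of the two sides at ωB97M-V/def2-TZVP//B3LYP-D3(BJ)/def2-SVP in the gas phase. Beside it stands a reaction energy on the exo meta path of -37.3 kcal/mol in electronic energy between the separate, relaxed molecules of the two sides at ωB97M-V/def2-TZVP//B3LYP-D3(BJ)/def2-SVP in the gas phase. The third figure is a reaction energy on the endo meta path of -38.5 kcal/mol in electronic energy between the separate, relaxed molecules of the two sides at ωB97M-V/def2-TZVP//B3LYP-D3(BJ)/def2-SVP in the gas phase. The fourth is a reaction energy on the exo ortho path of -36.1 kcal/mol in electronic energy between the separate, relaxed molecules of the two sides at ωB97M-V/def2-TZVP//B3LYP-D3(BJ)/def2-SVP in the gas phase. Does the reaction energy go along with the barrier here?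

Among the four paths, in every pair that differs in both, the lower barrier in electronic energy above the separated molecules at ωB97M-V/def2-TZVP//B3LYP-D3(BJ)/def2-SVP in the gas phase goes with the higher reaction energy between the separate, relaxed molecules of the two sides; in one further pair the barrier differs though the reaction energy does not.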